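Let us put the step on the board: `Cl[C:4]([CH:6]=[CH2:5])=[CH2:8].C[C:2](C)=[CH:3]C(=O)C(F)(F)F>>C[C:2]1(C)[CH2:8][C:4](Cl)=[CH:6][CH2:5][C@@H:3]1C(=O)C(F)(F)F`. On one side, C2 carries two methyl groups, and C3 carries a hydrogen and the trifluoroacetyl group. On the other side, C4 carries the chlorine, C6 carries a hydrogen, and C5 and C8 are the methylene ends. C5-C3 and C8-C2 form, and a six-membered ring closes. C3-C2 drops to a single bond, C6-C4 rises to a double bond, and C5-C6 and C4-C8 drop to single bonds. The step drawn here, read from left to right, is a Diels-Alder reaction.

What would one expect from these structures? The forecaster reasoned that the trifluoroacetyl group would lower the dienophile's empty orbital and speed the addition. The forecaster also expected the two methyl groups on C2 to slow the reaction, since a quaternary centre must form there. The forecaster judged that the chlorine would do little to the barrier. The forecaster expected the reaction energy to be negative, since two pi bonds should become two sigma bonds. It also expected the new quaternary centre beside the acyl group and the lost conjugation of the enone to take part of that back.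

How high is the climb, then? We fix the convention first: energies are given in electronic energy at ωB97M-V/def2-TZVP//B3LYP-D3(BJ)/def2-SVP in the gas phase and a barrier is counted from the separated molecules, unless something else is named. The calculation gives a barrier that comes to 19.4 kcal/mol above the separated molecules, in electronic energy at ωB97M-V/def2-TZVP//B3LYP-D3(BJ)/def2-SVP in the gas phase. The blind forecast of 22.0 kcal/mol for the barrier in electronic energy above the separated molecules at ωB97M-V/def2-TZVP//B3LYP-D3(BJ)/def2-SVP in the gas phase turned out 2.6 kcal/mol too high.

Now we walk through the kinds of energy for this one saddle point. The next line on the board is a barrier that comes to 21.4 kcal/mol above the separated molecules, in electronic energy with zero-point energy at ωB97M-V/def2-TZVP//B3LYP-D3(BJ)/def2-SVP in the gas phase. Below it we write a barrier that comes to 20.4 kcal/mol above the separated molecules, in enthalpy at ωB97M-V/def2-TZVP//B3LYP-D3(BJ)/def2-SVP in the gas phase. The line after that holds a barrier that comes to 36.4 kcal/mol above the separated molecules, in free energy (harmonic, 1 atm) at ωB97M-V/def2-TZVP//B3LYP-D3(BJ)/def2-SVP in the gas phase. The treatment of the low modes comes next, and we note a barrier that comes to 36.5 kcal/mol above the separated molecules, in free energy (low modes after Grimme, 1 atm) at ωB97M-V/def2-TZVP//B3LYP-D3(BJ)/def2-SVP in the gas phase. For dissolved molecules, the standard state of a free energy is a fixed reference concentration of each species. Our board then carries a barrier that comes to 34.5 kcal/mol above the separated molecules, in free energy (harmonic, 1 M) at ωB97M-V/def2-TZVP//B3LYP-D3(BJ)/def2-SVP in the gas phase. Beside it stands a barrier that comes to 34.6 kcal/mol above the separated molecules, in free energy (low modes after Grimme, 1 M) at ωB97M-V/def2-TZVP//B3LYP-D3(BJ)/def2-SVP in the gas phase.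

Now to where the step leads. The calculation finds a -43.4 kcal/mol reaction energy between the separate, relaxed molecules of the two sides, in electronic energy at ωB97M-V/def2-TZVP//B3LYP-D3(BJ)/def2-SVP in the gas phase. The blind forecast of -31.0 kcal/mol for the reaction energy in electronic energy between the separate, relaxed molecules of the two sides at ωB97M-V/def2-TZVP//B3LYP-D3(BJ)/def2-SVP in the gas phase turned out 12.4 kcal/mol too high. The path shows a -32.6 kcal/mol reaction energy between the minima at the two ends of the path, in electronic energy at ωB97M-V/def2-TZVP//B3LYP-D3(BJ)/def2-SVP in the gas phase. We also note a -27.7 kcal/mol reaction energy between the minima at the two ends of the path, in electronic energy at B3LYP-D3(BJ)/def2-SVP in the gas phase.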